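Two new bonds have to be made in `CC[C:7](C)=[N+:2]=[N-:9].CCOC(=O)C[C:8]#[CH:3]>>CCOC(=O)C[C:8]1=[CH:3][N:9]=[N:2][C@@:7]1(C)CC`: C7-C8 and N9-C3. Nothing is drawn as broken outright, yet C7-N2 drops to a single bond, and C8-C3 is drawn triple on the left and double on the right. The step drawn here, read from left to right, is a 1,3-dipolar cycloaddition of a diazo compound to an alkyne.

The saddle point and the minima on both sides were optimised at B3LYP-D3(BJ)/def2-SVP in gas phase, and at that saddle point the reacting atoms form a ring of five atoms. Every other level here is a single point on those geometries. What has to be known? How high is the barrier at the geometry's own level, what do the other levels give, and how far does each stand from that starting value?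

What follows is electronic energy at B3LYP-D3(BJ)/def2-SVP in the gas phase, with each barrier counted from the separated molecules, wherever nothing else is named. The starting value is a barrier of 7.0 kcal/mol in electronic energy above the separated molecules at B3LYP-D3(BJ)/def2-SVP in the gas phase. The next single point keeps the basis set of the geometry's own level and brings a barrier of 7.0 kcal/mol in electronic energy above the separated molecules at PBE0-D3(BJ)/def2-SVP//B3LYP-D3(BJ)/def2-SVP in the gas phase. After it comes a pair of single points that share one functional across two basis sets. One member of the pair brings a barrier of 10.5 kcal/mol in electronic energy above the separated molecules at M06-2X/6-311+G(d,p)//B3LYP-D3(BJ)/def2-SVP in the gas phase. Its partner brings a barrier of 12.9 kcal/mol in electronic energy above the separated molecules at M06-2X/def2-TZVP//B3LYP-D3(BJ)/def2-SVP in the gas phase. A further pair is built the same way, and its members bring a barrier of 10.7 kcal/mol in electronic energy above the separated molecules at ωB97X-D/6-311+G(d,p)//B3LYP-D3(BJ)/def2-SVP in the gas phase and then a barrier of 12.7 kcal/mol in electronic energy above the separated molecules at ωB97X-D/def2-TZVP//B3LYP-D3(BJ)/def2-SVP in the gas phase.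

What separates the two ends of the step? The calculation starts from a reaction energy that comes to -60.0 kcal/mol in electronic energy between the separate, relaxed molecules of the two sides at B3LYP-D3(BJ)/def2-SVP in the gas phase. The single point on the same basis set brings a reaction energy that comes to -67.9 kcal/mol in electronic energy between the separate, relaxed molecules of the two sides at PBE0-D3(BJ)/def2-SVP//B3LYP-D3(BJ)/def2-SVP in the gas phase. The first pair brings a reaction energy that comes to -60.3 kcal/mol in electronic energy between the separate, relaxed molecules of the two sides at M06-2X/6-311+G(d,p)//B3LYP-D3(BJ)/def2-SVP in the gas phase. Its partner level has a reaction energy that comes to -56.9 kcal/mol in electronic energy between the separate, relaxed molecules of the two sides at M06-2X/def2-TZVP//B3LYP-D3(BJ)/def2-SVP in the gas phase. The second pair brings a reaction energy that comes to -63.6 kcal/mol in electronic energy between the separate, relaxed molecules of the two sides at ωB97X-D/6-311+G(d,p)//B3LYP-D3(BJ)/def2-SVP in the gas phase. Its partner level has a reaction energy that comes to -60.9 kcal/mol in electronic energy between the separate, relaxed molecules of the two sides at ωB97X-D/def2-TZVP//B3LYP-D3(BJ)/def2-SVP in the gas phase.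

How far, then, does each level stand from the starting barrier? Taking the levels in the same order, in electronic energy in the gas phase, the change from B3LYP-D3(BJ)/def2-SVP to PBE0-D3(BJ)/def2-SVP//B3LYP-D3(BJ)/def2-SVP moves the barrier, counted from the separated molecules, by 0.0 kcal/mol: the two values count as about the same. For the first pair, in electronic energy in the gas phase, the change from B3LYP-D3(BJ)/def2-SVP to M06-2X/6-311+G(d,p)//B3LYP-D3(BJ)/def2-SVP raises the barrier, counted from the separated molecules, by 3.5 kcal/mol. For its partner, in electronic energy in the gas phase, the change from B3LYP-D3(BJ)/def2-SVP to M06-2X/def2-TZVP//B3LYP-D3(BJ)/def2-SVP raises the barrier, counted from the separated molecules, by 5.9 kcal/mol. Turning to the second pair, in electronic energy in the gas phase, the change from B3LYP-D3(BJ)/def2-SVP to ωB97X-D/6-311+G(d,p)//B3LYP-D3(BJ)/def2-SVP raises the barrier, counted from the separated molecules, by 3.7 kcal/mol. For the remaining member, in electronic energy in the gas phase, the change from B3LYP-D3(BJ)/def2-SVP to ωB97X-D/def2-TZVP//B3LYP-D3(BJ)/def2-SVP raises the barrier, counted from the separated molecules, by 5.7 kcal/mol.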